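Which bonds change in the step `CC(C)C[C:2]1=[C:1](Cl)[CH2:9][C:5](=[O:3])[CH2:4]1>>CC(C)C[C:2]([C:1](Cl)=[CH2:9])=[CH2:4].[C-:5]#[O+:3]`, and what is its barrier?

The carbonyl carbon C5 bears O3 and stands between two methylene carbons, C9 and C4. C9 is bonded to C1, which carries the chlorine, and C4 is bonded to C2, which carries the isobutyl group. C1 and C2 share the double bond of the ring, so each methylene carbon lies next to one end of that double bond. As drawn, from left to right, this step is a cheletropic loss of carbon monoxide from a cyclic ketone to a diene.

The ketone `CC(C)C[C:2]1=[C:1](Cl)[CH2:9][C:5](=[O:3])[CH2:4]1` is a five-membered ring of C1, C2, C4, C5 and C9. The two sides of this ring differ as drawn: C9 stands on the side of the chlorine, and C4 on the side of the isobutyl group. C9-C5 breaks and C4-C5 breaks, and this releases C5 and O3 as one molecule, `[C-:5]#[O+:3]`. In that molecule C5 bears O3 alone, with a triple bond between them, a formal negative charge on C5 and a formal positive charge on O3; the ketone has a double bond there and no formal charges. The four ring carbons that remain form the open chain C9, C1, C2, C4 of `[CH2:9]=[C:1](Cl)[C:2](=[CH2:4])CC(C)C`. C9-C1 rises to a double bond, C2-C4 rises to a double bond, and C1-C2 drops to a single bond. C1 keeps the chlorine and C2 keeps the isobutyl group, while C9 and C4 are now terminal methylene carbons, each with its two hydrogens.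

The geometries come from B3LYP-D3(BJ)/def2-SVP; the barriers, electronic energies in the gas phase, count from the reactant at its lowest located minimum. From M06-2X/def2-TZVP to ωB97M-V/def2-TZVP this step's barrier goes from 55.8 kcal/mol to 58.0 kcal/mol: by +2.2 kcal/mol. The class's own record, 378 steps computed alike: a median move of +2.4 kcal/mol, eight of ten from +2.0 kcal/mol to +2.7 kcal/mol: this step lies inside that span. Add the class's median to a barrier at M06-2X/def2-TZVP: in eight of ten or more of these steps the sum lay within 0.4 kcal/mol of the barrier at ωB97M-V/def2-TZVP; on a next step of the class allow for as much. Held against this step: the sum, 58.2 kcal/mol, lies 0.2 kcal/mol from the barrier at ωB97M-V/def2-TZVP, 58.0 kcal/mol: inside the allowance.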